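The bonds to make and break stand in the drawing: `C/[CH:3]=[N+:9]1\CCC(=O)[N-:8]1.C[N:2]=[CH2:1]>>C[C@H:3]1[N:9]2CCC(=O)[N:8]2[N:2](C)[CH2:1]1`. Two bonds have to be made, C3-C1 and N8-N2. C3-N9 drops to a single bond, C1-N2 drops to a single bond, and no bond breaks outright.

The left-hand molecule carries a plus charge on N9 and a minus charge on N8, and N8 is bonded to the ring carbonyl carbon. C3 stands outside that ring, double-bonded to N9, and carries a methyl group. The second molecule is small: N2 bears a methyl group and C1 is a methylene end. Once C3 is bonded to C1 and N8 to N2, the atoms C3, N9, N8, N2 and C1 make up a new five-membered ring in the product.

As drawn, from left to right, this step is a 1,3-dipolar cycloaddition of an azomethine imine to an imine. This way round is one of two ways in which these two partners could add; calculation alone does not settle which way such partners take in an experiment.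

The saddle point and the minima on both sides were optimised at B3LYP-D3(BJ)/def2-SVP, and every other level here is a single point on those same structures. The saddle point has the endo shape, with the methyl group on N2 pointing to the side of N9. A chemist reading this has three questions. How high is the barrier? How far does that number differ from level to level? What reaction energy does each level give?

Here the level is B3LYP-D3(BJ)/def2-SVP in the gas phase, energies are told in electronic energy and a barrier is measured from the separated molecules, save where something else is named.

Take the shifts one name at a time, starting from the geometry's own level. With B3LYP-D3(BJ)/def2-SVP as the reference, B3LYP/6-31G(d)//B3LYP-D3(BJ)/def2-SVP gives a barrier, counted from the separated molecules, that is 7.7 kcal/mol higher, in electronic energy in the gas phase. The next two levels share one functional name and differ in basis set. With B3LYP-D3(BJ)/def2-SVP as the reference, M06-2X/6-31G(d)//B3LYP-D3(BJ)/def2-SVP gives a barrier, counted from the separated molecules, that is 2.6 kcal/mol higher, in electronic energy in the gas phase. With B3LYP-D3(BJ)/def2-SVP as the reference, M06-2X/6-311+G(d,p)//B3LYP-D3(BJ)/def2-SVP gives a barrier, counted from the separated molecules, that is 5.1 kcal/mol higher, in electronic energy in the gas phase. Two further names remain. With B3LYP-D3(BJ)/def2-SVP as the reference, ωB97X-D/6-311+G(d,p)//B3LYP-D3(BJ)/def2-SVP gives a barrier, counted from the separated molecules, that is 4.2 kcal/mol higher, in electronic energy in the gas phase. With B3LYP-D3(BJ)/def2-SVP as the reference, PBE0-D3(BJ)/def2-TZVP//B3LYP-D3(BJ)/def2-SVP gives a barrier, counted from the separated molecules, that is 2.0 kcal/mol higher, in electronic energy in the gas phase.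

Now the barriers themselves, in the same order, with the reference figure at the head. The optimised structures carry a barrier that comes to 14.9 kcal/mol in electronic energy above the separated molecules at B3LYP-D3(BJ)/def2-SVP in the gas phase. The first single point gives a barrier that comes to 22.6 kcal/mol in electronic energy above the separated molecules at B3LYP/6-31G(d)//B3LYP-D3(BJ)/def2-SVP in the gas phase. The pair with the shared name gives a barrier that comes to 17.5 kcal/mol in electronic energy above the separated molecules at M06-2X/6-31G(d)//B3LYP-D3(BJ)/def2-SVP in the gas phase, and then a barrier that comes to 20.0 kcal/mol in electronic energy above the separated molecules at M06-2X/6-311+G(d,p)//B3LYP-D3(BJ)/def2-SVP in the gas phase. The remaining two give a barrier that comes to 19.1 kcal/mol in electronic energy above the separated molecules at ωB97X-D/6-311+G(d,p)//B3LYP-D3(BJ)/def2-SVP in the gas phase, and then a barrier that comes to 16.9 kcal/mol in electronic energy above the separated molecules at PBE0-D3(BJ)/def2-TZVP//B3LYP-D3(BJ)/def2-SVP in the gas phase.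

For the chemist, the other end of the path counts as well, the product against the starting molecules. The reference figure here is a reaction energy of -16.3 kcal/mol in electronic energy between the separate, relaxed molecules of the two sides at B3LYP-D3(BJ)/def2-SVP in the gas phase. The first single point gives a reaction energy of -6.9 kcal/mol in electronic energy between the separate, relaxed molecules of the two sides at B3LYP/6-31G(d)//B3LYP-D3(BJ)/def2-SVP in the gas phase. The pair with the shared name gives a reaction energy of -20.3 kcal/mol in electronic energy between the separate, relaxed molecules of the two sides at M06-2X/6-31G(d)//B3LYP-D3(BJ)/def2-SVP in the gas phase, and then a reaction energy of -17.4 kcal/mol in electronic energy between the separate, relaxed molecules of the two sides at M06-2X/6-311+G(d,p)//B3LYP-D3(BJ)/def2-SVP in the gas phase. The remaining two give a reaction energy of -18.2 kcal/mol in electronic energy between the separate, relaxed molecules of the two sides at ωB97X-D/6-311+G(d,p)//B3LYP-D3(BJ)/def2-SVP in the gas phase, and then a reaction energy of -18.1 kcal/mol in electronic energy between the separate, relaxed molecules of the two sides at PBE0-D3(BJ)/def2-TZVP//B3LYP-D3(BJ)/def2-SVP in the gas phase.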